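Problem: for the step `C=[CH:8][C:5]1(N)O[CH:3]1[CH3:6]>>C=[C:8]=[C:5](N)O[CH:3]=[CH2:6].[H][H]`, how high is the barrier, and what is the reaction energy? The convention of the answer is this: barriers are counted from the reactant as the data set optimised it on its own; unless something else is named they are given in electronic energy, in the gas phase, at B3LYP-D3/TZVP. The energies are the RGD1 data set's own, at B3LYP-D3/TZVP; the set assigned the saddle point to this reaction with a trained classifier and reports no path followed from it at a DFT level; bond orders and charges are ours, at B3LYP-D3(BJ)/def2-SVP on the data set's geometries.

The solution begins with the drawn structures. The reactant `C=[CH:8][C:5]1(N)O[CH:3]1[CH3:6]` holds a three-membered ring made of C5, C3 and an oxygen atom. C5 also carries an amino group and the vinyl carbon C8, which bears H8. C3 carries the methyl carbon C6, one of whose hydrogens is H6. On the product side stand `C=[C:8]=[C:5](N)O[CH:3]=[CH2:6]` and dihydrogen, `[H][H]`. Setting the two sides next to each other gives the list of changes. C8-H8 breaks, C6-H6 breaks and the ring bond C5-C3 breaks, while H8-H6 forms. C5-C8 rises to a double bond, and C3-C6 rises to a double bond. The six reacting atoms H8, C8, C5, C3, C6 and H6 form a ring at the transition state.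

What would one say about the saddle point from the structures alone? The forecaster reasoned that opening the small ring should help the cleavage of the carbon-carbon bond, so that this bond would already be stretched a good deal at the saddle point. It thought that the amino group and the ring oxygen would support the positive character growing on C5. The forecaster pictured the two hydrogens being handed to each other evenly, so that their new bond should be largely made yet still stretched. For the height, the forecaster argued that the vinylic bond to hydrogen should be hard to break and that the two hydrogens would have to be brought close from a distance. It expected ring opening and the heteroatoms to bring the height down again.

Now the geometry of the saddle point. The calculation gives 0.95 Å for H8-H6 and 1.72 Å for C6-H6 and 2.10 Å for C5-C3 and 1.39 Å for C8-H8 at the transition state. On the ring bond: the forecast of 2.05 Å for C5-C3 came out 0.05 Å too short, which counts as a hit. On the new bond between the hydrogens: the forecast of 1.05 Å for H8-H6 came out 0.10 Å too long, which counts as a hit.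

The next question is how far each bond has changed, and here by bond order is meant the Wiberg bond order in the IAO basis, by charge the IAO charge, at B3LYP-D3(BJ)/def2-SVP on the data set's geometries. For the ring bond the calculation finds that C5-C3 has made 79% of its change in bond order at the transition state, and for the methyl hydrogen that C6-H6 has made 72% of its change in bond order. On the other two bonds: C8-H8 has made 53% of its change in bond order, and H8-H6 has made 48% of its change in bond order. The handover of the two hydrogens is less even than the forecaster pictured, with C6-H6 further broken than C8-H8 by both length and bond order. Comparing ring bond and new bond, C5-C3 is further along than H8-H6 at the transition state. The calculation also gives a synchronicity of 0.87 at the transition state, and this is a late transition state. The carbon that was asked about appears as C5 with a charge of 0.33 e at the transition state.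

Last come the energies. The calculation gives a barrier of 82.4 kcal/mol in electronic energy at B3LYP-D3/TZVP in the gas phase (above the reactant as the data set optimised it on its own). On the height: the blind forecast of 58.0 kcal/mol for the barrier in electronic energy at B3LYP-D3/TZVP in the gas phase (above the reactant as the data set optimised it on its own) came out 24.4 kcal/mol too low. Between the two sides the calculation gives a reaction energy of 41.2 kcal/mol in electronic energy at B3LYP-D3/TZVP in the gas phase (between the molecules of the two sides, each as the data set optimised it on its own). For the back reaction, dihydrogen adding to the allene product, it gives a reverse barrier of 41.2 kcal/mol in electronic energy at B3LYP-D3/TZVP in the gas phase (above the separate products, each as the data set optimised it on its own).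

Answer: a barrier of 82.4 kcal/mol in electronic energy at B3LYP-D3/TZVP in the gas phase (above the reactant as the data set optimised it on its own); a reaction energy of 41.2 kcal/mol in electronic energy at B3LYP-D3/TZVP in the gas phase (between the molecules of the two sides, each as the data set optimised it on its own).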